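A: The step as drawn is `COC(=O)O[C:4](/[CH:6]=[CH:11]\[CH:10]=[CH2:5])=[CH:3]/[CH:1]=[CH2:9]>>COC(=O)O[C:4]1=[CH:6]/[CH:11]=[CH:10]\[CH2:5][CH2:9]/[CH:1]=[CH:3]\1`. Start with the reacting ends: C5 and C9 are both methylene ends and carry only hydrogen. The carbonate group sits on C4 through its oxygen, inside the chain, with C3 and C6 as neighbours.

B: Which bonds have to change?

A: One bond forms, C5-C9. C5-C10, C11-C6, C4-C3 and C1-C9 each drop to a single bond, and C10-C11, C6-C4 and C3-C1 each rise to a double bond. The drawn product is an eight-membered ring.

B: What do we call the step, and what belongs with it?

A: As drawn, from left to right, this step is an 8 pi electrocyclic ring closure of an octatetraene. The barrier is counted from the lowest conformer of the tetraene; the reactant end of the computed path is a coiled form of the chain that lies above that conformer, so a height counted from that end is smaller and is not the barrier of the reaction.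

B: How close do the two ends come at the saddle point, and how far has the new bond got?

A: Take the bond orders on this footing: by bond order is meant the Wiberg bond order in the IAO basis, by charge the IAO charge, at B3LYP-D3(BJ)/def2-SVP. The optimised saddle point has a C5-C9 distance of 2.38 Å at the transition state, set against a C5-C9 distance of 1.53 Å at the product end of the path. It carries C5-C9 with a bond order of 0.27 at the transition state, and C5-C9 stands at 24% of its change in bond order. This is an early transition state.

B: What has happened along the chain at that point?

A: Of the bonds drawn double in the reactant, the outer pair shows C5-C10 with a bond order of 1.58 at the transition state and C1-C9 with a bond order of 1.57. The inner pair shows C11-C6 with a bond order of 1.52 and C4-C3 with a bond order of 1.48. The bonds drawn single in the reactant show C10-C11 with a bond order of 1.32, C6-C4 with a bond order of 1.30 and C3-C1 with a bond order of 1.32.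

B: Does charge pile up on either end as they meet?

A: The calculation has a charge of -0.25 e on C5 at the reactant end of the path and a charge of -0.24 e on C5 at the transition state. The other end shows a charge of -0.26 e on C9 at the reactant end of the path and a charge of -0.25 e on C9 at the transition state.

B: How high is the climb?

A: Unless something else is named, an energy here is an electronic energy with zero-point energy at PBE0-D3(BJ)/def2-TZVP on geometries from B3LYP-D3(BJ)/def2-SVP in the gas phase and a barrier is counted from the reactant at its lowest located minimum. The step then has a 12.3 kcal/mol barrier at PBE0-D3(BJ)/def2-TZVP//B3LYP-D3(BJ)/def2-SVP in the gas phase, in electronic energy with zero-point energy, above the reactant at its lowest located minimum.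

B: Does a continuum solvent move that height?

A: Going from the gas phase to the SMD (solvation model based on density) continuum model of acetonitrile at B3LYP-D3(BJ)/def2-SVP, in electronic energy, moves the barrier, counted from the reactant at its lowest located minimum, by 0.2 kcal/mol: the two values count as about the same.

B: And where does the step end?

A: It ends with a -14.3 kcal/mol reaction energy at PBE0-D3(BJ)/def2-TZVP//B3LYP-D3(BJ)/def2-SVP in the gas phase, in electronic energy with zero-point energy, between the reactant and the product, each at its lowest located minimum.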